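`[CH3:8][C:3]#[CH:2].O=[CH:1][NH:4]O`

I start with the ring in which the bonds change. At the saddle point the reacting atoms form a ring of six: C1, C2, C3, C8, H8 and N4. I walk round it. The alkyne `[CH3:8][C:3]#[CH:2]` brings C2, C3, C8 and the hydrogen H8 that sits on C8. The other molecule, `O=[CH:1][NH:4]O`, brings the formyl carbon C1 and the nitrogen N4 joined to it.

Now the changes, one by one. C2-C1 forms. N4-C1 breaks. H8-N4 forms. C8-H8 breaks. Inside the carbon chain, C3-C2 drops to a double bond from the triple bond, and C8-C3 rises to a double bond. That leaves C2, C3 and C8 as an allene. The formyl group now hangs on C2, giving `[CH2:8]=[C:3]=[CH:2][CH:1]=O`. N4 leaves with H8 as `NO`. Two bonds form, two break. I commit to that.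

The geometries, saddle point and minima alike, were optimised at B3LYP-D3(BJ)/def2-SVP in the gas phase. Every other level is a single point on them. I need a convention before any energy: energies are given in electronic energy at B3LYP-D3(BJ)/def2-SVP in the gas phase, unless something else is named, and a barrier is counted from the separated molecules.

What is open? How high is the barrier of this step? And what does the number do when the level is changed?

I take the shifts at the start, keeping the order of the names. The same level without its added term comes next to the geometry's own; going from B3LYP-D3(BJ)/def2-SVP to B3LYP/def2-SVP//B3LYP-D3(BJ)/def2-SVP, in electronic energy in the gas phase, raises the barrier, counted from the separated molecules, by 5.3 kcal/mol. Then the remaining level, on the same geometries; going from B3LYP-D3(BJ)/def2-SVP to M06-2X/def2-TZVP//B3LYP-D3(BJ)/def2-SVP, in electronic energy in the gas phase, raises the barrier, counted from the separated molecules, by 6.2 kcal/mol.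

Now the barriers themselves, in that order. For the transfer of the formyl group through the ring of six, the geometry's own level yields a barrier in electronic energy above the separated molecules at B3LYP-D3(BJ)/def2-SVP in the gas phase that comes to 41.0 kcal/mol. The single point that comes second in my order has a barrier in electronic energy above the separated molecules at B3LYP/def2-SVP//B3LYP-D3(BJ)/def2-SVP in the gas phase that comes to 46.3 kcal/mol. The third and last single point returns a barrier in electronic energy above the separated molecules at M06-2X/def2-TZVP//B3LYP-D3(BJ)/def2-SVP in the gas phase that comes to 47.2 kcal/mol.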